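How high is the barrier for this step? The answer begins at the drawing.

`[Rh+2:6]<-1<-2<-3<-4([O:2]C(C)=[O:5])(<-[c]5([c-]4(C)[c]3([c]2(C)[c]51C)C)C)<-[n:3]1c(-c2[cH:1]cccc2)nc(OCC(=O)O)c(C#N)c1SC>>[Rh+2:6]1<-2<-3<-4<-5(<-[n:3]6c(-c7cccc[c:1]17)nc(c(c6SC)C#N)OCC(=O)O)(<-[c-]1([c]5([c]2([c]3(C)[c]14C)C)C)C)<-[O:2]=C([OH:5])C`

As drawn, the step is a metalation of an aromatic carbon by rhodium, with the proton passed to a bound carboxylate. The system carries a single positive charge, with no counterion. The neural network potential OrbMol v2 supplied both energies and geometries.

Now read the metal. At the start Rh6 carries pentamethylcyclopentadienyl and acetate. An arrow in the drawing marks a ligand atom that lends electrons to the metal, and arrows from neighbouring carbons stand for one side-on hold. The carbocycle has five ring carbons, each bearing a methyl group. O2 and O5 are the oxygens of the acetate, with O2 attached to Rh6. The remaining ligand is a six-membered ring with two nitrogens, attached to Rh6 through N3. On the carbon beside N3 that ring carries a methylthio group, and the next ring carbon carries a cyano group. The ring carbon after that carries an oxygen leading to a methylene and a free carboxylic acid group. A phenyl group sits on the carbon between the ring nitrogens. C1 is an ortho carbon of that phenyl group, and it carries H1. At the start C1 is within reach of Rh6, a contact that is not drawn.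

By the drawing, Rh6-C1 and H1-O5 form, and C1-H1 breaks. The new metal-carbon link completes a five-membered ring of Rh6, N3, the carbon between the nitrogens, the phenyl carbon attached to it, and C1. In the final form the acetate has become acetic acid, attached through O2.

The drawing leaves the shape open. How far has H1 travelled at the top of the barrier? C1-H1 runs from 1.10 Å in the starting form to 1.31 Å at the top of the barrier. H1-O5 runs from 1.34 Å at the top of the barrier to 0.98 Å in the final form. What line does it follow? The angle C1-H1-O5 is 164° at the top of the barrier. How near has C1 come to the metal? At the top of the barrier Rh6-C1 stands at 2.23 Å; it is 2.59 Å in the starting form and 2.03 Å in the final form. The angle O2-Rh6-C1 is 101° at the top of the barrier. The angle N3-Rh6-C1 is 76° at the top of the barrier and 78° in the final form. Do the other contacts on Rh6 hold? At the top of the barrier Rh6-N3 stands at 2.15 Å; it is 2.17 Å in the starting form and 2.13 Å in the final form. At the top of the barrier Rh6-O2 is 2.10 Å; it is 2.04 Å in the starting form and 2.17 Å in the final form.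

Opening the carboxylate chelate comes before this step and is not in the barrier. OrbMol v2 aims to copy ωB97M-V/def2-TZVPD; a small network trained at that level on like steps corrected its electronic energies. Zero-point energy is left out of the electronic energies, while a hydrogen moves in this step. The scale is gas-phase electronic energy, from the starting form. The step takes a climb of 6.6 kcal/mol to the saddle point. The path started from a single initial conformer. Counted from the start, the final form is 10.6 kcal/mol lower. The profile also holds a barrier of 17.2 kcal/mol for the way back.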